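`C[c:6]1oc(=O)[cH:8][cH:7][cH:5]1.FC(F)(F)[C:1]#[CH:4]>>C[C@:6]12OC(=O)[C@H:8]([CH:7]=[CH:5]1)[C:1](C(F)(F)F)=[CH:4]2`

`C[c:6]1oc(=O)[cH:8][cH:7][cH:5]1.CO[C:1]#[CH:4]>>CO[C:1]1=[CH:4][C@:6]2(C)OC(=O)[C@H:8]1[CH:7]=[CH:5]2`

Taken from left to right as drawn, the one reaction is a Diels-Alder reaction of a 2-pyrone with an alkyne and so is the other.

Same in both reactions: the left-hand side holds the pyrone with a methyl group on C6, its ring running C6, ring oxygen, carbonyl carbon, C8, C7, C5. Its partner on that side is a terminal alkyne, C1 triple-bonded to C4, with a hydrogen on C4. The trifluoromethyl member has a trifluoromethyl group on C1; the methoxy member has a methoxy group on C1, joined through its oxygen. That group is the one change between the members. The right-hand side of each is a single bicyclic molecule. Two bonds form, C8-C1 and C6-C4, the same two in both members, and no bond is broken outright. C1-C4 drops to a double bond. C8-C7 drops to a single bond, C5-C6 drops to a single bond, and C7-C5 rises to a double bond. C6 and C8 are now bridgeheads, joined by three two-atom bridges: ring oxygen and carbonyl carbon, C5 and C7, C4 and C1. On both sides the changed group stands directly on C1, an atom whose bonds change.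

In the solvent model no structure is relaxed again: reactants and products stand as optimised in the gas phase; only the medium changes; the reaction energies stay electronic and at B3LYP-D3(BJ)/def2-SVP; either member's reaction energy is a difference between the separate, relaxed molecules of the two sides: right-hand side less left-hand side; reaction energies are ranked with their signs, the more negative being the lower, and not ranked at 1.0 kcal/mol or less apart.

The reaction energies in the gas phase are -42.1 kcal/mol (the trifluoromethyl member) and -45.2 kcal/mol (the methoxy member); the methoxy member's reaction energy is the lower of the two, by 3.1 kcal/mol.

In a conductor-like polarizable continuum model of acetonitrile, -40.6 kcal/mol is computed as the reaction energy of the trifluoromethyl member, -42.8 kcal/mol as that of the methoxy member; the two differ by 2.2 kcal/mol, with the methoxy member the lower.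

The difference, the methoxy member's reaction energy less the trifluoromethyl member's, is what a formal exchange would cost or give: the methoxy member's reaction forwards together with the trifluoromethyl member's backwards.

The trifluoromethyl member's reaction energy shifts by +1.5 kcal/mol between the gas phase and the conductor-like model of acetonitrile; the methoxy member's shifts by +2.4 kcal/mol; the difference was -3.1 kcal/mol and becomes -2.2 kcal/mol: a change of 0.9 kcal/mol.

The count for this class covers 533 pairs built from 315 reactions: 0.5 kcal/mol is the median size of a difference's change, 2.0 kcal/mol that of a reaction energy's shift; in eight pairs out of ten the change is 0.9 kcal/mol or less; for the 414 pairs that can be ranked in the gas phase, the ranking in the conductor-like model of acetonitrile is the same in 383, reversed in none and too close to call in 31; this pair is part of that count.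

Looking ahead to the next pair of this class, carry the difference in the gas phase over unchanged; eight times out of ten the difference in the conductor-like model of acetonitrile lies within 0.9 kcal/mol of that; of the 414 ranked pairs the ranking survives in 383; one reaction energy alone shifts by 2.0 kcal/mol in the median, at least double the 0.5 kcal/mol of a difference; whether the continuum model is right in itself, these counts do not say.

Carried over unchanged, this pair's difference would be off by 0.9 kcal/mol, within the 0.9 kcal/mol allowed; and the methoxy member keeps the lower reaction energy from the gas phase to the conductor-like model of acetonitrile.

How often such an estimate holds was counted on some computed cases of the class; for further cases it may hold less often.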